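Question: for the step `C/[N:6]=[C:1](C)/[CH:2]=[C:9](/C)[O:8][C:5](=O)CC#N>>C[N:6](/[C:1](C)=[CH:2]\[C:9](C)=[O:8])[C:5](=O)CC#N`, how high is the barrier, how long are N6-C5 and O8-C5 at the transition state, and what does that transition state look like?

At the sight of the structures the forecaster thought that the imine nitrogen N6 would attack the ester carbon C5. It reasoned that the enol oxygen O8 would let go of C5 in the same motion. As drawn, from left to right, this step is a 1,5-shift of an acyl group from oxygen to nitrogen.

The drawn reactant can be read atom by atom. N6 carries a methyl group and a double bond to C1. C1 carries another methyl group and a single bond to C2. C2 is double-bonded to C9, and C9 bears a methyl group and O8. O8 is joined to C5, the carbonyl carbon of the acyl group, and a cyanomethyl group stands on C5. N6 and O8 are thus linked through C1, C2 and C9. In the drawn product, the new bond N6-C5 forms and O8-C5 breaks. C1-C2 and C9-O8 each rise to a double bond, while N6-C1 and C2-C9 each drop to a single bond.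

The forecaster pictured the reacting atoms in a comfortable cyclic arrangement. The forecaster judged that the cyanomethyl group would pull electron density from C5 and make the attack cheaper. The nitrogen should be a slightly weaker nucleophile through its conjugation. The forecaster argued that an amide and a ketone would be much more stable than an imine and an enol ester, so the step should be strongly downhill. The forecaster inferred its figure for the barrier from these points. The forecaster concluded that so downhill a step should have an early transition state. The new bond N6-C5 should still be long there, and O8-C5 should be only somewhat stretched.

Now to the calculation. What follows is electronic energy at ωB97M-V/def2-TZVP on geometries from B3LYP-D3(BJ)/def2-SVP in the gas phase wherever nothing else is named, with each barrier counted from the minimum at the reactant end of the path. The step comes with a reaction energy of -7.1 kcal/mol in electronic energy between the minima at the two ends of the path at ωB97M-V/def2-TZVP//B3LYP-D3(BJ)/def2-SVP in the gas phase. The way over the transition state costs a 3.7 kcal/mol barrier in electronic energy above the minimum at the reactant end of the path at ωB97M-V/def2-TZVP//B3LYP-D3(BJ)/def2-SVP in the gas phase. The blind forecast of 26.0 kcal/mol for the barrier in electronic energy above the minimum at the reactant end of the path at ωB97M-V/def2-TZVP//B3LYP-D3(BJ)/def2-SVP in the gas phase came out 22.3 kcal/mol too high.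

The transition state has a single imaginary frequency of 263i cm-1. Of the stretching of the two forming and breaking bonds in the imaginary mode, N6-C5 makes up 92%.

Take the bond being made. The path ends with N6-C5 at 1.42 Å at the product end of the path. The optimised saddle structure has N6-C5 at 1.94 Å at the transition state. The forecast of 2.00 Å for N6-C5 came out 0.06 Å too long, which counts as a hit.

Next comes the bond being broken. The path starts with O8-C5 at 1.36 Å at the reactant end of the path. The saddle structure has O8-C5 at 1.46 Å at the transition state. The forecast of 1.80 Å for O8-C5 came out 0.34 Å too long.

For the look of the transition state, the charges are IAO charges and the bond orders are of Wiberg's kind, in the IAO basis, at B3LYP-D3(BJ)/def2-SVP. The two bonds at C5 show an N6-C5 bond order of 0.39 at the transition state and an O8-C5 bond order of 0.80. In the chain between N6 and O8 the calculation has a C1-C2 bond order of 1.16 and a C9-O8 bond order of 1.14. Beside them stand an N6-C1 bond order of 1.66 and a C2-C9 bond order of 1.60. On the nitrogen, the path shows a charge of -0.29 e on N6 at the reactant end of the path and a charge of -0.21 e on N6 at the transition state. On the oxygen, it shows a charge of -0.32 e on O8 at the reactant end of the path and a charge of -0.35 e on O8 at the transition state. The acyl carbon has a charge of 0.55 e on C5 at the reactant end of the path and a charge of 0.52 e on C5 at the transition state.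

How far have the two bonds come? N6-C5 has covered 34% of the way to its product bond order, and O8-C5 has covered 21% of the way to its product bond order. On average the two forming and breaking bonds stand at 28% of their change in bond order. The blind forecast that the transition state would be early holds: the saddle point is early.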